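The forecaster could see two drawn structures and the list of bonds that change, and nothing else: no geometry of the saddle point, no energy, no bond order. The reactant is `N[CH:7]([C:3](O)=[C:1]=O)[CH3:6]` and the product is `N/[CH:7]=[C:3](/O)[C:1](=O)[CH3:6]`. In the reactant the methyl carbon C6 is bonded to C7, the carbon that bears the amino group. In the product C6 is bonded to C1, which is now a ketone carbon. So C7-C6 breaks and C6-C1 forms. C7-C3 rises to a double bond, and C3-C1 drops to a single bond. The reacting atoms C6, C7, C3 and C1 make a ring of four atoms at the transition state.

From the structures, the forecaster pictured a methyl group bridging both carbons at once, with both bonds stretched and partial. The forecaster reasoned that the amino group would steady positive charge on the carbon that gives up the methyl group. It reasoned that the ketene carbon would readily accept the incoming carbon. The forecaster judged the conjugated product to be much more stable than the ketene, so that the reaction should release a good deal of energy. Against that, the forecaster argued that moving a saturated carbon over a two-atom span should be costly, since the methyl group would have to give up much of its bonding to both carbons at once. The barrier was therefore expected to be high even with the help of the amino group. For the geometry, the forecaster thought the methyl group would stay closer to its old partner than to its new one. With both bonds expected to be partly made and partly broken, the forecaster guessed a central transition state.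

Now the geometry as the calculation has it. The saddle point shows C6-C1 at 2.09 Å and C7-C6 at 2.18 Å at the transition state. A word on terms: by bond order is meant the Wiberg bond order in the IAO basis, by charge the IAO charge, at B3LYP-D3(BJ)/def2-SVP on the data set's geometries. The calculation gives a bond order of 0.38 for C6-C1 at the transition state and a bond order of 0.39 for C7-C6. On how far each has come: C6-C1 has made 38% of its change in bond order, and C7-C6 has made 61% of its change in bond order. For the pair, the two forming and breaking bonds have made 50% of their change in bond order on average. The two bonds of the carbon backbone come out with a bond order of 1.10 for C7-C3 and a bond order of 1.47 for C3-C1. The methyl carbon appears as C6 with a charge of -0.54 e, and its two neighbours as C7 with a charge of 0.09 e and C1 with a charge of 0.33 e.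

Next the energies, with their convention: unless something else is named, an energy here is an electronic energy at B3LYP-D3/TZVP in the gas phase, and a barrier is counted from the reactant as the data set optimised it on its own. The energies are the RGD1 data set's own, at B3LYP-D3/TZVP; the set assigned the saddle point to this reaction with a trained classifier and reports no path followed from it at a DFT level; bond orders and charges are ours, at B3LYP-D3(BJ)/def2-SVP on the data set's geometries. For the forward step the calculation gives a 50.1 kcal/mol barrier in electronic energy at B3LYP-D3/TZVP in the gas phase (above the reactant as the data set optimised it on its own). Between the two sides it gives a reaction energy of -31.4 kcal/mol in electronic energy at B3LYP-D3/TZVP in the gas phase (between the molecules of the two sides, each as the data set optimised it on its own). For the way back it gives a reverse barrier of 81.6 kcal/mol in electronic energy at B3LYP-D3/TZVP in the gas phase (above the product as the data set optimised it on its own).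

That leaves the verdicts, item by item. On the barrier: the blind forecast of 44.0 kcal/mol for the barrier in electronic energy at B3LYP-D3/TZVP in the gas phase (above the reactant as the data set optimised it on its own) came out 6.1 kcal/mol too low. On the forming bond: the blind forecast of 2.15 Å for C6-C1 at the transition state came out 0.06 Å too long, which counts as a hit. On the breaking bond: the forecast of 1.98 Å for C7-C6 came out 0.20 Å too short. On the position of the saddle point: the blind forecast that the transition state would be central holds: the saddle point is central.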